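What exactly is on the page? The drawing to start from is `O=[C:6]=[C:7](Cl)Cl.CC(C)(CC#N)[C:3]#[CH:5]>>CC(C)(CC#N)[C:3]1=[CH:5][C:7](Cl)(Cl)[C:6]1=O`. Partner A is `O=[C:6]=[C:7](Cl)Cl`, which bears C6 and C7, and partner B is `[CH:5]#[C:3]C(C)(C)CC#N`, which bears C3 and C5. Two chlorine atoms sit on C7, and C6 carries the oxygen through a double bond. On the other side, C3 bears a carbon with two methyl groups and a methylene that leads on to the cyano group, while C5 bears one hydrogen. As drawn, from left to right, this step is a [2+2] cycloaddition of a ketene with an alkyne to a cyclobutenone. The product contains a four-membered ring.

What has to change? Two bonds form: C7-C5 and C6-C3. C7-C6 drops to a single bond. C3-C5 is drawn triple on the left and double on the right. None of this tells us whether the two new bonds grow at one pace, so that has to be asked of the saddle point itself. Before any answer, the terms need pinning down: charges are IAO charges and bond orders are Wiberg bond orders in the IAO basis, at B3LYP-D3(BJ)/def2-SVP.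

How long are the new bonds at the saddle point? The optimised structure has lengths of 2.80 Å for C7-C5 and 1.74 Å for C6-C3 at the transition state. For comparison, the drawn product has C7-C5 at 1.51 Å at the product end of the path and C6-C3 at 1.50 Å. Lengths alone leave the question of progress open, so how far has each bond come? C7-C5 has made 13% of its change in bond order at the transition state, and C6-C3 has made 52% of its change in bond order. C6-C3 is further along than C7-C5 at the transition state. The calculation assigns a synchronicity of 0.39 at the transition state. And the two bonds drawn as multiple bonds? They stand at a C7-C6 bond order of 1.42 at the transition state and a C3-C5 bond order of 2.31. Where on the path does this point lie? This is an early transition state.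

Which partner gives electrons? Here a direction has to be shown. Partner B has given up 0.28 e of charge at the transition state, and partner A has taken up 0.28 e of charge at the transition state. What do the frontier orbitals offer for each direction? The gap from the HOMO of partner A to the LUMO of partner B at B3LYP-D3(BJ)/def2-SVP, 7.0 eV, is larger than the gap from the HOMO of partner B to the LUMO of partner A at B3LYP-D3(BJ)/def2-SVP, 5.1 eV.

Now the energies, and first the convention behind them: unless the sentence names something else, read every energy as electronic energy at ωB97M-V/def2-TZVP on geometries from B3LYP-D3(BJ)/def2-SVP in the gas phase and every barrier as measured from the complex of the two partners. How high is the barrier, functional by functional? Keeping the structures of the saddle point and of the minima on both sides as B3LYP-D3(BJ)/def2-SVP gave them, the barrier in electronic energy above the complex of the two partners in the gas phase is 17.7 kcal/mol at B3LYP-D3(BJ)/def2-SVP, 22.1 kcal/mol at M06-2X/def2-TZVP, 14.4 kcal/mol at PBE0-D3(BJ)/def2-TZVP, 20.2 kcal/mol at ωB97X-D/def2-SVP and 21.8 kcal/mol at ωB97M-V/def2-TZVP. What does it cost to bend each partner into shape? The electronic distortion energy of partner B at B3LYP-D3(BJ)/def2-SVP in the gas phase, 7.5 kcal/mol, is smaller than that of partner A, 27.5 kcal/mol. What do the two bent partners get back from each other? The calculation finds an electronic interaction energy of -25.1 kcal/mol between the two distorted partners at the transition state at B3LYP-D3(BJ)/def2-SVP in the gas phase. One question remains: where does the step end? The path closes with a reaction energy that comes to -51.2 kcal/mol in electronic energy between the minima at the two ends of the path at ωB97M-V/def2-TZVP//B3LYP-D3(BJ)/def2-SVP in the gas phase.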